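The reaction as drawn is `COC(=O)C[N+:5](=[CH2:8])[O-:1].c1csc([C:7]#[CH:4])c1>>COC(=O)C[N:5]1[CH2:8][CH:4]=[C:7](c2cccs2)[O:1]1`. On the left, N5 carries a formal positive charge and O1, bonded to N5, a formal negative charge. C8 is a methylene end, doubly bonded to N5. The third substituent on N5 is a second methylene group, and that one leads on to a methyl ester. In the second reactant, C4 is the terminal carbon of an alkyne and bears one hydrogen, while C7 bears a thiophene ring, attached through the ring carbon next to sulfur.

The step drawn here, read from left to right, is a 1,3-dipolar cycloaddition of a nitrone to an alkyne.

Two bonds form, C8-C4 and O1-C7. The first joins the two carbons that carry hydrogen, and the second closes onto the carbon that holds the thiophene ring. C8-N5 drops to a single bond, and C4-C7 is drawn triple on the left and double on the right. In the ring of the drawn product stand N5, C8, C4, C7 and O1, with the ester arm on N5 and the thiophene ring on C7. Open at this stage are the place of the transition state on the path, the extent of bond change there, and its height.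

From here on, energies are given in electronic energy at B3LYP-D3(BJ)/def2-SVP in the gas phase and a barrier is counted from the complex of the two partners, unless something else is named. For the forming bonds, bond orders are Wiberg bond orders in the IAO basis.

The atoms to watch are C8 and C4, then O1 and C7. Once 25% of the stretch of the path in which the bonds change lies behind, the electronic energy at B3LYP-D3(BJ)/def2-SVP in the gas phase has come to 10.4 kcal/mol above the complex of the two partners; C8-C4 measures 2.35 Å (bond order 0.18), O1-C7 measures 2.38 Å (0.14).

Where on the path does the transition state lie? The transition state comes at 37% of the stretch of the path in which the bonds change.

How far has the bond order of the forming bonds moved at that saddle point? At the transition state the two forming bonds stand, on average, at 29% of their change in bond order; under 40% counts as early and over 60% as late, so it is early; the per cent of the stretch measures something else, the place on the way.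

How high does the transition state stand? The calculation finds a barrier that comes to 12.0 kcal/mol in electronic energy above the complex of the two partners at B3LYP-D3(BJ)/def2-SVP in the gas phase. Beside it stands a barrier that comes to 14.9 kcal/mol in electronic energy above the complex of the two partners at ωB97M-V/def2-TZVP//B3LYP-D3(BJ)/def2-SVP in the gas phase.

The path runs in one stage.

Beyond the transition state, C8, C4, O1 and C7 are again the atoms to look at. Once 75% of the stretch of the path in which the bonds change lies behind, the electronic energy at B3LYP-D3(BJ)/def2-SVP in the gas phase has come to 12.3 kcal/mol below the complex of the two partners; C8-C4 measures 1.62 Å (bond order 0.91), O1-C7 measures 1.87 Å (0.68).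

From the point at 75% of that stretch the energy has 33.5 kcal/mol yet to fall to the minimum at the product end of the path. The calculation gives a -45.8 kcal/mol reaction energy in electronic energy between the minima at the two ends of the path at B3LYP-D3(BJ)/def2-SVP in the gas phase.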